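The bonds that have to be made and broken carry their atom labels in the drawn reaction `[H]/N=[C:2](/[NH:6]N)[C:9](C)(C)C>>C[CH:9](C)C.N=[C:2]=[N:6]N`. A carbon-hydrogen bond forms, a carbon-carbon bond breaks, a hydrogen-nitrogen bond breaks and a carbon-nitrogen single bond becomes a double bond: this pattern the step shares with the other members of its class, steps that start from one molecule, all from two public data sets, all recomputed at one level. The class takes in which changing bonds share an atom and leaves out all else in a structure; in size the members go up to 9 non-hydrogen atoms.

C9-H6 is the one bond that forms, and N6-H6 and C9-C2 are the two that break. The starting molecule is open-chain, with C2 at its centre: C2 bears a tert-butyl group through C9, a doubly bonded imine nitrogen with its hydrogen, and N6. C9 is the quaternary carbon of the tert-butyl group, with three methyl groups beside its bond to C2. N6 holds H6 and an amino group beside its bond to C2. In the drawn reactant, H6 stands two bonds from C2 and three bonds from C9, and no atom carries a formal charge. At the saddle point the reacting atoms C2, N6, H6 and C9 form a ring of four atoms. The products are two molecules: isobutane, in which C9 bears the former H6 and its three methyl groups, and a carbodiimide, in which N6-C2 rises to a double bond and C2 bears two double bonds, one to N6 and one to the imine nitrogen.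

One level throughout, B3LYP-D3(BJ)/def2-SVP, gas phase, geometries and harmonic frequencies included; in this class one molecule passes through the saddle point; each barrier is taken from the minimum at the reactant end of the path. At absolute zero the vibrations still hold energy, the zero-point energy; its change up to the saddle point corrects the electronic barrier. A correction of -6.7 kcal/mol leads from this step's barrier of 93.7 kcal/mol in electronic energy to 87.0 kcal/mol with zero-point energy. 163 steps counted for the class: a median correction of -5.1 kcal/mol, four in five between -6.6 kcal/mol and -3.5 kcal/mol; this step's correction lies under that range. To estimate a further step of this class, take 5.1 kcal/mol off its electronic barrier and expect to be within 1.6 kcal/mol, as for at least four in five counted steps. Checked on this step itself: 88.6 kcal/mol from the rule, 87.0 kcal/mol from the calculation, a distance of 1.6 kcal/mol, inside the margin; the margin is the greater distance from the median to an end of the range, so a step past the end nearer the median may still fall inside it.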